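`CC(=O)c1ccc([C@H:6]2[CH:4]=[CH:2][CH2:3]2)cc1`

What sits on the atoms that react? The reactant is a cyclobutene with one substituent. The ring holds four carbons. C6, a saturated ring carbon, carries one hydrogen and an aryl ring, and that aryl ring bears an acetyl group para to the point where C6 is attached. C3, the other saturated ring carbon, is a methylene with two hydrogens and no other group. C4 and C2 are the alkene carbons, each with one hydrogen; C4 is the neighbour of C6, and C2 is the neighbour of C3.

What does the step do to this skeleton? The step, with labels on the ring carbons, is `CC(=O)c1ccc([C@H:6]2[CH:4]=[CH:2][CH2:3]2)cc1>>CC(=O)c1ccc(/[CH:6]=[CH:4]\[CH:2]=[CH2:3])cc1`.

Which bonds change? Nothing enters or leaves, so the product is an isomer of the reactant. The cyclobutene ring is gone from the product: the four labelled carbons stand in an open chain, in the order C6, C4, C2, C3, with the aryl ring at the C6 end and a methylene end at C3. The bond that breaks is therefore C6-C3, the single bond between the two saturated ring carbons. No bond forms. C6-C4 rises to a double bond, C2-C3 rises to a double bond, and C4-C2 drops to a single bond. The one double bond of the ring has become the two double bonds of a conjugated diene attached to the aryl ring. The acetyl group and the aryl ring appear unchanged on both sides of the arrow.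

What becomes of the stereochemistry? C6 is a stereocentre as drawn, with four different groups on it; in the product it is an alkene carbon, and that centre is gone. The product is drawn as the cis isomer at C6-C4: the aryl ring on C6 and the rest of the chain on C4 stand on the same side of that double bond.

How high is the barrier to this ring opening? No structure was relaxed in a solvent: each number there rests on single points at the gas-phase geometries and is set against the gas phase; energies are electronic, at B3LYP-D3(BJ)/def2-SVP, the barrier counted from the minimum at the reactant end of the path; 0.5 kcal/mol or less counts as about the same. The calculation assigns the opening of the ring a barrier of 34.7 kcal/mol in the gas phase.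

With the conductor-like model, acetonitrile lowers the barrier by 0.6 kcal/mol; toluene lowers it by 0.3 kcal/mol: the second counts as about the same as in the gas phase. With SMD, acetonitrile leaves the barrier unchanged to the tenth of a kcal/mol; toluene raises it by 0.4 kcal/mol: both count as about the same as in the gas phase. Between the conductor-like model and SMD the barrier differs most for toluene: by 0.7 kcal/mol, SMD's being the higher.

What remains to settle concerns the four labelled carbons. Charges are IAO charges. The labelled atoms are the four ring carbons of the cyclobutene as drawn, with C6 bearing the aryl ring, C3 the methylene and C4 and C2 the alkene carbons; at them C6-C3 breaks, C6-C4 rises to a double bond, C2-C3 rises to a double bond, and C4-C2 drops to a single bond. At the transition state the labelled atoms bear about as much charge, signs aside, as at the reactant end of the path. In every 100 steps computed alike whose labelled atoms bear about as much charge, signs aside, at the transition state, acetonitrile in the conductor-like model lowers the barrier in 54, raises it in 13 and leaves it about the same in 33: this step belongs to the 54 with the lower barrier; in SMD acetonitrile leaves this step's barrier about the same.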